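`CC[C:7]#[N+:3][CH2-:8].C/[CH:2]=[CH:9]\C(F)(F)F>>CC[C:7]1=[N:3][CH2:8][C@H:2](C)[C@@H:9]1C(F)(F)F`

`CC[C:7]#[N+:3][CH2-:8].C/[CH:2]=[CH:9]\OC(F)(F)F>>CC[C:7]1=[N:3][CH2:8][C@H:2](C)[C@@H:9]1OC(F)(F)F`

The pair shown is made of two reactions of a single class: from left to right as drawn, a 1,3-dipolar cycloaddition of a nitrile ylide to an alkene each time.

One group separates the two structures: the trifluoromethyl member carries a trifluoromethyl group on C9, and the trifluoromethoxy member carries a trifluoromethoxy group on that same carbon. In the trifluoromethyl member, the carbon with the three fluorines is bonded straight to C9; in the trifluoromethoxy member, an oxygen is bonded to C9 and that carbon sits on the oxygen. The left-hand side of each member holds two separate molecules: the nitrile ylide, with C8 as its methylene end, N3 in the middle and C7 at the other end, and the alkene, with its double bond between C2 and C9. The right-hand side holds one molecule, built on a five-membered ring that runs C7, N3, C8, C2, C9. Two bonds are new there: C7-C9 forms and C8-C2 forms. The C9-C2 double bond drops to a single bond. The carbon-nitrogen triple bond on the left stands as a double bond on the right, and the formal charges on N3 and C8 are gone. The changed group sits on C9 on both sides: an alkene carbon on the left, and on the right a ring carbon bonded to C7 and C2.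

Two reaction energies within 1.0 kcal/mol of each other are too close to call; otherwise the more negative one is named as the lower; reactants and products keep the structures optimised at B3LYP-D3(BJ)/def2-SVP, where their harmonic frequencies are computed as well; the four reaction energies are computed at B3LYP-D3(BJ)/def2-SVP for the gas phase; either member's reaction energy is a difference between the separate, relaxed molecules of the two sides: right-hand side less left-hand side; the conditions behind a free energy are an ideal gas at 1 atm for each molecule, and 298.15 K; a product that is one molecule has less free motion than the two reactants had, and only the free energy counts that loss of entropy.

Taken in electronic energy, the reaction energy is -74.0 kcal/mol in the trifluoromethyl member's case and -71.4 kcal/mol in the trifluoromethoxy member's: a difference of 2.6 kcal/mol, and the trifluoromethyl member lies lower.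

For the reaction energy in free energy the calculation returns -52.8 kcal/mol for the trifluoromethyl member and -51.1 kcal/mol for the trifluoromethoxy member, so that the trifluoromethyl member lies 1.7 kcal/mol lower.

Subtracting the trifluoromethyl member's reaction energy from the trifluoromethoxy member's gives the energy of a formal exchange: the trifluoromethoxy member's reaction forwards, the trifluoromethyl member's backwards.

The trifluoromethyl member's reaction energy shifts by +21.2 kcal/mol between electronic energy and free energy; the trifluoromethoxy member's shifts by +20.3 kcal/mol; the difference was +2.6 kcal/mol and becomes +1.7 kcal/mol: a change of 0.9 kcal/mol.

In this class, where 149 pairs of 176 reactions are counted, by size, reaction energies shift by 19.3 kcal/mol in the median and differences change by 0.6 kcal/mol; eight in ten differences change by no more than 1.0 kcal/mol; a lower member is named in electronic energy in 115 pairs; in free energy that member stays lower in 103, gives way in none, and the call is too close in 12; this pair is part of that count.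

Looking ahead to the next pair of this class, no correction is applied: the difference in electronic energy is taken over in free energy, and eight times out of ten that misses by 1.0 kcal/mol or less; the lower member stays the lower in 103 of 115 pairs that can be ranked; the 0.6 kcal/mol of a difference compares with 19.3 kcal/mol for a reaction energy on its own: at least double; whether the harmonic treatment is right in itself, these counts do not say.

Held against that rule, this pair's difference changes by 0.9 kcal/mol, within the rule's 1.0 kcal/mol; the trifluoromethyl member stays the lower member, in electronic energy and in free energy.

How often such an estimate holds was counted on some computed cases of the class; for further cases it may hold less often.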